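Which bonds change in the step `C1COC([C:5]#[N+:1][S-:7])O1.Fc1cccc([CH:3]=[O:8])c1>>Fc1cccc([C@H:3]2[C:5](C3OCCO3)=[N:1][S:7][O:8]2)c1`, and what does it build from its two molecules? One reacting end is C5, the terminal carbon of a nitrile sulfide, which carries the acetal carbon of a five-membered ring of three carbons and two oxygens. The other reacting end is C3, an aldehyde carbon, which carries one hydrogen and a benzene ring with a fluorine in the meta position. The step drawn here, read from left to right, is a 1,3-dipolar cycloaddition of a nitrile sulfide to a carbonyl group. This way round is one of two ways in which these two partners could add; calculation alone does not settle which way such partners take in an experiment. The nitrile sulfide `[S-:7][N+:1]#[C:5]C1OCCO1` has the chain C5, N1, S7, with a triple bond between C5 and N1, a formal positive charge on N1 and a formal negative charge on S7. The aldehyde `[O:8]=[CH:3]c1cccc(F)c1` has a double bond between C3 and O8. The product `Fc1cccc([C@@H:3]2[O:8][S:7][N:1]=[C:5]2C2OCCO2)c1` is a neutral molecule whose new five-membered ring holds C3, C5, N1, S7 and O8. Two bonds form: C5-C3 joins the two carbons, and S7-O8 joins the sulfur to the carbonyl oxygen. No bond between two atoms is lost outright. C3-O8 drops to a single bond, and C5-N1, drawn triple in the nitrile sulfide, is drawn double in the product. C3 becomes a stereocentre, drawn with one defined configuration, and its four neighbours are O8, C5, the hydrogen and the benzene ring. The two levels differ in how the energy is computed, not in the structures: the geometries are those of B3LYP-D3(BJ)/def2-SVP; a reaction energy is the difference between the separate, relaxed molecules of the two sides; all energies are electronic energies in the gas phase. From B3LYP-D3(BJ)/def2-SVP to ωB97M-V/def2-TZVP this step's reaction energy goes from -18.6 kcal/mol to -29.7 kcal/mol; that is a shift of -11.1 kcal/mol. Over 67 counted steps of this class, the median shift is -8.3 kcal/mol, with eight of ten between -10.0 kcal/mol and -6.8 kcal/mol; not among those counted, this step lies under that span. As to a further step of the class, take 8.3 kcal/mol off the value at B3LYP-D3(BJ)/def2-SVP, and the result estimates that step's reaction energy at ωB97M-V/def2-TZVP, usually to within 1.7 kcal/mol, as far as that span reaches from the median; it is the shift's spread that the margin measures: how near either level comes to the true value is another matter. Applied to this step, the rule turns -18.6 kcal/mol into -26.9 kcal/mol (less 8.3 kcal/mol), where ωB97M-V/def2-TZVP gives -29.7 kcal/mol, a gap of 2.8 kcal/mol, outside the margin; the rule aside, 11.1 kcal/mol separates the value at B3LYP-D3(BJ)/def2-SVP from the value at ωB97M-V/def2-TZVP.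

How often such an estimate holds was counted on some computed cases of the class; for further cases it may hold less often.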